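The molecule is `C(/C=C/c1cc[c:3]([NH:6][C:5]([C:4](=C)Br)=[O:7])[cH:2]c1)(c1sccc1)=O`. From the thiophene ring at one end, a ketone carbonyl leads through an alkene link to a benzene ring. Across that ring from the link sits C3, bonded to N6. N6 carries H6 and joins C5, which bears O7 and C4, and C4 carries a bromine atom and a terminal methylene. The moving part is C5-N6. What happens here is a rotation about the carbon-nitrogen bond of an N-aryl amide. The side of O7 is held by H6 in the starting form and by C3 in the final form. The origin of both geometries and energies is the neural network potential OrbMol v2.

The forecaster read the starting form as the crowded, less favoured cis-type amide, with the aryl ring pressed against the bromovinyl group and forced out of the amide plane. The final form appeared as the usual trans-type anilide, its ring able to lie almost flat with the ortho hydrogen at C2 touching O7 and with H6 near the bromine for a weak attraction. The motion was therefore judged to run downhill, by somewhat more than in a plain anilide. The barrier was traced to breaking the donation of the nitrogen lone pair into the carbonyl, a cost the forecaster trimmed because the aryl group competes for that pair, while the vinyl group, the bromine and the remote enone were taken to matter little. Starting from the strained upper form, the climb was judged to be well short of the one from the trans-type form. At the saddle the forecaster pictured a pyramidal nitrogen with its lone pair out of conjugation, and C5-N6 stretched almost to a single bond.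

Counting starts at the first minimum, in gas-phase electronic energy. The second minimum sits 5.9 kcal/mol below the first. The forecast of -5.5 kcal/mol for end minus start turned out 0.4 kcal/mol too high. The path from the starting form crosses a 12.8 kcal/mol barrier. One initial conformer stands behind the barrier. The guess for the barrier, 12.5 kcal/mol, came out 0.3 kcal/mol too low. The final form faces a return barrier of 18.7 kcal/mol. C5-N6 is 1.37 Å in the starting form, 1.43 Å at the top of the barrier and 1.36 Å in the final form. For the axis at the saddle point the forecast was 1.44 Å, 0.01 Å too long. The potential approximates ωB97M-V/def2-TZVPD. The torsion O7-C5-N6-H6 moves from about 5° through 72° at the top of the barrier to about 180°. The torsion angle O7-C5-N6-C3 passes from about -160° through -64° at the top of the barrier to about 0°. At the top of the barrier both groups on N6 lean toward O7, one on each face of the carbonyl plane. The group joined through C4-C5 turns as well, and the group joined through N6-C3 turns as well. At the top of the barrier the twist about N6-C3 (zero when flat) comes to about 30°; it is about 40° in the starting form and about 0° in the final form. The sum of the three bond angles at N6 reads about 345° at the top of the barrier, against 359° in the starting form and 360° in the final form. C5-O7 comes to 1.20 Å at the top of the barrier, against 1.21 Å in the starting form and 1.21 Å in the final form. C5-C4 goes from 1.51 Å through 1.50 Å at the top of the barrier to 1.51 Å. Only one of the two paths over the top was followed.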